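The exam question: for the step `Cl[C:8]#[N+:5][O-:7].CN(C)[C:9]#[C:4]C>>CN(C)[c:9]1[c:8](Cl)[n:5][o:7][c:4]1C`, what barrier and what reaction energy does each level of theory give, and how far does each barrier lie from the one at the level of the geometry?

The answer starts from the structures. In the first reactant, C8 carries the chlorine and is triple-bonded to N5, and N5 carries O7; N5 bears the formal positive charge and O7 the formal negative one. In the second reactant, C9 carries the dimethylamino group, C4 carries the methyl group, and a triple bond joins C9 and C4. As drawn, from left to right, this step is a 1,3-dipolar cycloaddition of a nitrile oxide to an alkyne. Two bonds form, C8-C9 and O7-C4. C8, N5, O7, C4 and C9 then stand in the five-membered ring of the product, with the chlorine on C8, the dimethylamino group on C9 and the methyl group on C4.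

The saddle point of this step and the minima on both sides were optimised at B3LYP-D3(BJ)/def2-SVP, and every other level is a single point on those geometries. At the saddle point, the reacting atoms form a ring of five atoms. How high is the barrier at each level? How far does each single point stand from the level of the geometry?

Unless something else is named, an energy here is an electronic energy at B3LYP-D3(BJ)/def2-SVP in the gas phase and a barrier is counted from the complex of the two partners. For the optimised structures themselves, the calculation gives a 15.5 kcal/mol barrier in electronic energy above the complex of the two partners at B3LYP-D3(BJ)/def2-SVP in the gas phase. The first single point carries an 11.7 kcal/mol barrier in electronic energy above the complex of the two partners at B3LYP-D3(BJ)/6-31G(d)//B3LYP-D3(BJ)/def2-SVP in the gas phase. The second comes with a 19.6 kcal/mol barrier in electronic energy above the complex of the two partners at M06-2X/6-311+G(d,p)//B3LYP-D3(BJ)/def2-SVP in the gas phase. The third brings a 22.3 kcal/mol barrier in electronic energy above the complex of the two partners at M06-2X/def2-TZVP//B3LYP-D3(BJ)/def2-SVP in the gas phase. The fourth yields an 18.3 kcal/mol barrier in electronic energy above the complex of the two partners at ωB97X-D/6-311+G(d,p)//B3LYP-D3(BJ)/def2-SVP in the gas phase. The fifth has a 20.4 kcal/mol barrier in electronic energy above the complex of the two partners at ωB97X-D/def2-TZVP//B3LYP-D3(BJ)/def2-SVP in the gas phase.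

Now the two ends of the path, in the same sequence. The level of the geometry has a -84.5 kcal/mol reaction energy in electronic energy between the minima at the two ends of the path at B3LYP-D3(BJ)/def2-SVP in the gas phase. The first single point carries a -91.0 kcal/mol reaction energy in electronic energy between the minima at the two ends of the path at B3LYP-D3(BJ)/6-31G(d)//B3LYP-D3(BJ)/def2-SVP in the gas phase. The second comes with a -89.6 kcal/mol reaction energy in electronic energy between the minima at the two ends of the path at M06-2X/6-311+G(d,p)//B3LYP-D3(BJ)/def2-SVP in the gas phase. The third brings a -86.6 kcal/mol reaction energy in electronic energy between the minima at the two ends of the path at M06-2X/def2-TZVP//B3LYP-D3(BJ)/def2-SVP in the gas phase. The fourth yields a -90.6 kcal/mol reaction energy in electronic energy between the minima at the two ends of the path at ωB97X-D/6-311+G(d,p)//B3LYP-D3(BJ)/def2-SVP in the gas phase. The fifth has a -88.7 kcal/mol reaction energy in electronic energy between the minima at the two ends of the path at ωB97X-D/def2-TZVP//B3LYP-D3(BJ)/def2-SVP in the gas phase.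

That leaves the distance of each barrier from the level of the geometry. With B3LYP-D3(BJ)/def2-SVP as the reference, B3LYP-D3(BJ)/6-31G(d)//B3LYP-D3(BJ)/def2-SVP gives a barrier, counted from the complex of the two partners, that is 3.8 kcal/mol lower, in electronic energy in the gas phase. For the second single point, with B3LYP-D3(BJ)/def2-SVP as the reference, M06-2X/6-311+G(d,p)//B3LYP-D3(BJ)/def2-SVP gives a barrier, counted from the complex of the two partners, that is 4.1 kcal/mol higher, in electronic energy in the gas phase. For the third, with B3LYP-D3(BJ)/def2-SVP as the reference, M06-2X/def2-TZVP//B3LYP-D3(BJ)/def2-SVP gives a barrier, counted from the complex of the two partners, that is 6.8 kcal/mol higher, in electronic energy in the gas phase. For the fourth, with B3LYP-D3(BJ)/def2-SVP as the reference, ωB97X-D/6-311+G(d,p)//B3LYP-D3(BJ)/def2-SVP gives a barrier, counted from the complex of the two partners, that is 2.8 kcal/mol higher, in electronic energy in the gas phase. For the fifth, with B3LYP-D3(BJ)/def2-SVP as the reference, ωB97X-D/def2-TZVP//B3LYP-D3(BJ)/def2-SVP gives a barrier, counted from the complex of the two partners, that is 4.9 kcal/mol higher, in electronic energy in the gas phase.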